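Read from the drawing alone, the groups on and next to the reacting atoms stand in the labelled reaction `[CH:1]#[N+:4][CH2-:3].O=C/[CH:5]=[CH:7]/C(F)(F)F>>O=C[C@@H:5]1[CH:1]=[N:4][CH2:3][C@H:7]1C(F)(F)F`. As drawn, from left to right, this step is a 1,3-dipolar cycloaddition of a nitrile ylide to an alkene.

The ylide `[CH:1]#[N+:4][CH2-:3]` carries hydrogens and nothing else at its two carbon ends: C1 bears one hydrogen and C3 bears two. Between these ends stands N4, which holds the formal positive charge and bears no hydrogen, while C3 holds the formal negative charge. C1 is joined to N4 by a triple bond, and N4 is joined to C3 by a single line. The other reactant, the alkene `O=C/[CH:5]=[CH:7]/C(F)(F)F`, is the one with substituents. C5 bears a formyl group, whose carbon is doubly bonded to oxygen, and C7 bears a trifluoromethyl group. Each of these two alkene carbons also bears one hydrogen, and the two groups stand trans across the double bond as drawn. The bonds inside the formyl group and inside the trifluoromethyl group are drawn alike on both sides of the arrow.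

The product is `O=C[C@@H:5]1[CH:1]=[N:4][CH2:3][C@H:7]1C(F)(F)F`. C1-C5 forms, joining the end of the ylide that bears one hydrogen to the alkene carbon that bears the formyl group. C3-C7 forms, joining the methylene end to the alkene carbon that bears the trifluoromethyl group. C5-C7 drops to a single bond in the same step. A ring of five atoms closes, and going round it from C5 the atoms run C1, N4, C3, C7. In this ring C1 still bears its hydrogen and is doubly bonded to N4, and C3 is a methylene group between N4 and C7. The link between N4 and C3 is drawn as a single line on both sides, and the drawing shows no change in it. The two formal charges of the ylide are absent from the product as drawn. C5 and C7 are both stereocentres in the product, each with its group and one hydrogen. These readings give the atoms that join and the groups they bear, and they carry no energy.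

How far have C1-C5 and C3-C7 come at the saddle point of this step?

A bond's progress is the share made of its change in Wiberg bond order from end to end of the path; the energies, electronic, in the gas phase, at B3LYP-D3(BJ)/def2-SVP, count from the complex of the two partners. 2.6 kcal/mol is the barrier, -63.0 kcal/mol the reaction energy. The saddle point in numbers: C1-C5 2.51 Å (bond order 0.18) and C3-C7 2.44 Å (bond order 0.24). 18%: so far, on the mean, the two forming bonds have come at the saddle point; over 166 steps of the class, computed alike, the median is 23%, and the middle eight tenths run from 17% to 27%: this step lies at the lower edge of that span, within a point of its end. Halved at the median of their reaction energies, -61.9 kcal/mol, these steps show a median of 22% at the saddle points of the more downhill half and of 24% in the other half: in this class the bonds have come less far at the saddle points of the more downhill steps; this step is of the more downhill half. Its class beside two others computed alike, in the order of their median reaction energies; each gives that median and the median of how far the bonds have come at the saddle points: this step's class, 166 steps: -61.9 kcal/mol, 23%; a 4 pi electrocyclic ring closure of a pentadienyl cation, 43 steps: -19.5 kcal/mol, 29%; an electrocyclic ring opening of a cyclobutene, 210 steps: -9.5 kcal/mol, 45%. In this step's class the bonds have come within 6 points of the class's median in eight of ten or more of the steps: so much to allow for on a next step of the class; less far the more downhill that next step is. For steps of this kind the more reliable ωB97M-V/def2-TZVP puts the reaction energy about 8 kcal/mol lower than B3LYP-D3(BJ)/def2-SVP does, which would make it about -71 kcal/mol for this step. At ωB97M-V/def2-TZVP the median reaction energy for this step's class would be about -70 kcal/mol in place of -61.9 kcal/mol.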